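At the reactant end of the path there is one open chain on the page, and the carbons that react all sit in that one molecule. The step as drawn is `FC(F)(F)O[C:6](/[CH:9]=[CH:3]/COC[CH:2]=[CH2:8])=[CH2:5]>>FC(F)(F)O[C:6]1=[CH:9][C@@H:3]2COC[C@H:2]2[CH2:8][CH2:5]1`. The step drawn here, read from left to right, is an intramolecular Diels-Alder reaction.

Walk along the chain from the trifluoromethoxy group, the way you would check a substrate drawing. That group hangs on C6 through its oxygen. C6 carries a double bond to the methylene end C5 and a single bond to C9, and C9 carries a double bond to C3. So C5, C6, C9 and C3 form a run of four carbons with two double bonds in it. From C3 a link of three atoms leads off: a methylene group, an ether oxygen, a second methylene group. That link ends on C2, and C2 carries a double bond to the terminal C8.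

Two bonds form, C3-C2 and C5-C8. C9-C6 rises to a double bond, while C3-C9, C6-C5 and C2-C8 each drop to a single bond. The drawn product holds a five-membered ring with the ether oxygen in it, fused to a six-membered ring of carbon atoms that keeps the trifluoromethoxy group on its one remaining double bond.

Two conventions apply to the numbers. Here the level is B3LYP-D3(BJ)/def2-SVP in the gas phase, energies are told in electronic energy and a barrier is measured from the minimum at the reactant end of the path, save where something else is named. Bond orders are Wiberg bond orders in the IAO basis.

Where does the transition state lie? The transition state lies at 47% of the stretch of the path in which the bonds change. For C3-C2 and C5-C8 at that saddle point, at 47% of the stretch of the path in which the bonds change, the electronic energy at B3LYP-D3(BJ)/def2-SVP in the gas phase is 18.1 kcal/mol above the minimum at the reactant end of the path, with C3-C2 at 2.19 Å (bond order 0.34), C5-C8 at 2.31 Å (0.35). At the saddle point the ring fusion is trans: the two atoms on C3 and C2 that lie in neither ring stand on opposite sides of C3-C2.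

How high is the climb to that point? The calculation gives a barrier that comes to 18.1 kcal/mol above the minimum at the reactant end of the path, in electronic energy at B3LYP-D3(BJ)/def2-SVP in the gas phase. Beside it stands a barrier that comes to 23.1 kcal/mol above the minimum at the reactant end of the path, in electronic energy at ωB97M-V/def2-TZVP//B3LYP-D3(BJ)/def2-SVP in the gas phase.

How far have the two forming bonds come in bond order at that point? The two forming bonds have made 35% of their change in bond order at the transition state, on average: by that measure (under 40% early, over 60% late) it is early; where it lies on the way, in per cent of the stretch, is another measure. Along the path the bonds change in one stage.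

Then read C3-C2 and C5-C8 again. At 74% of the stretch of the path in which the bonds change, the electronic energy at B3LYP-D3(BJ)/def2-SVP in the gas phase is 3.5 kcal/mol above the minimum at the reactant end of the path, with C3-C2 at 1.89 Å (bond order 0.74), C5-C8 at 1.99 Å (0.78). From the point at 74% of that stretch the energy has 42.3 kcal/mol yet to fall to the minimum at the product end of the path. The whole step has a -38.8 kcal/mol reaction energy between the minima at the two ends of the path, in electronic energy at B3LYP-D3(BJ)/def2-SVP in the gas phase.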